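Student: How high is the barrier when `C/C(O)=C(\N)C(C)C` gives up a hydrogen molecule, and how close does a forecast made from the drawings alone come?

Tutor: Let us begin with what the forecaster could see. It had the drawn structures, the list of bonds that change, the level of theory and the medium. It had no number from any calculation. Here is the labelled reaction: `C[CH:1](C)/[C:4](N)=[C:7](\O)[CH3:9]>>C[C:1](C)=[C:4](N)[C:7](O)=[CH2:9].[H][H]`.

Read the drawing with me. C1 carries two methyl groups and the hydrogen H1. C9 is a methyl carbon, and H9 is one of its hydrogens. Between them lie C4, which bears the amino group, and C7, which bears the hydroxy group. C1-H1 breaks, C9-H9 breaks, and H1-H9 forms. C1-C4 rises to a double bond, C4-C7 drops to a single bond, and C9-C7 rises to a double bond. The reacting atoms H1, C1, C4, C7, C9 and H9 form a ring of six at the saddle point. The products are the diene `C=C(O)C(N)=C(C)C` and `[H][H]`.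

Now the forecast. The forecaster reasoned that two strong bonds from carbon to hydrogen would have to be stretched before the new bond between the two hydrogens could give anything in return. It expected the step to be costly for that reason. The forecaster thought that the tertiary hydrogen on C1 would sit on the weaker of the two breaking bonds. In the forecaster's view the amino and hydroxy groups should take something off the barrier. The forecaster judged that the cost of moving two hydrogens at once would nevertheless outweigh such help. It expected the reaction to cost energy overall, so it expected a transition state that would look like the products. The forecaster pictured C1-H1 as strongly stretched there, and it pictured H1-H9 as close to its final length.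

Next, the geometry. The saddle point shows lengths of 1.07 Å for H1-H9 and 1.51 Å for C1-H1 and 1.50 Å for C9-H9 at the transition state. For the electronic side of the same picture, the bond orders are of Wiberg's kind, in the IAO basis and the charges are IAO charges, at B3LYP-D3(BJ)/def2-SVP on the data set's geometries. The calculation gives an H1-H9 bond order of 0.43 at the transition state, a C1-H1 bond order of 0.43 and a C9-H9 bond order of 0.46. On the two breaking bonds: at the transition state, C1-H1 and C9-H9 are about equally far along. On the three bonds as a group: the three forming and breaking bonds have made 49% of their change in bond order on average at the transition state. The carbon chain shows a C1-C4 bond order of 1.31, a C4-C7 bond order of 1.29 and a C9-C7 bond order of 1.36.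

Now we need energies, and a convention for them: what follows is electronic energy at B3LYP-D3/TZVP in the gas phase wherever nothing else is named, with each barrier counted from the reactant as the data set optimised it on its own. The RGD1 data set reports no path followed from this saddle point at a DFT level; it assigned the saddle point to this reaction with a trained classifier; the energies, at B3LYP-D3/TZVP, are the set's own, and the bond orders and charges are ours, at B3LYP-D3(BJ)/def2-SVP on the set's geometries. The calculation gives a barrier in electronic energy at B3LYP-D3/TZVP in the gas phase (above the reactant as the data set optimised it on its own) that comes to 79.9 kcal/mol. For the two sides of the equation it gives a reaction energy of 29.4 kcal/mol in electronic energy at B3LYP-D3/TZVP in the gas phase (between the molecules of the two sides, each as the data set optimised it on its own). For the way back it gives a reverse barrier of 50.5 kcal/mol in electronic energy at B3LYP-D3/TZVP in the gas phase (above the separate products, each as the data set optimised it on its own).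

That leaves the verdicts, item by item. On the new bond between the hydrogens: the blind forecast of 1.02 Å for H1-H9 at the transition state was 0.05 Å too short, which counts as a hit. On the breaking bond at the tertiary carbon: the forecast of 1.48 Å for C1-H1 was 0.03 Å too short, which counts as a hit. On the character of the saddle point: the blind forecast that the transition state would be late does not hold: the transition state is central. On the height of the barrier: the blind forecast of 57.0 kcal/mol for the barrier in electronic energy at B3LYP-D3/TZVP in the gas phase (above the reactant as the data set optimised it on its own) was 22.9 kcal/mol too low.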